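The forecaster thought of the two nitrogens tying the cage together, and of what would become of them. A sceptic wants the drawing on the table before anything is said about that. The step in question is `CC(C)(C)OC(=O)[C@H]1C[C@@H:2]2[CH:5]=[N:7][C@H:8]1[N:3]=[N:9]2>>CC(C)(C)OC(=O)[C@H]1C[CH:2]=[CH:5][N:7]=[CH:8]1.[N:9]#[N:3]`. As drawn, from left to right, this step is a retro-Diels-Alder loss of dinitrogen from the bicyclic adduct of an azine and an alkene.

What can be read off the drawing alone? The reactant is a six-membered ring of five carbons and one nitrogen, spanned by a bridge of two nitrogens. The bridge ends on C2 and C8. C5 carries a double bond to the ring nitrogen N7, and N7 is also bonded to C8. A tert-butyl ester group stands on the ring carbon next to C8. Two bonds have to break, C2-N9 and N3-C8, and N9 and N3 leave as dinitrogen.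

What could someone with only these structures say about the cost? The forecaster reasoned that the stability of dinitrogen and the conjugation of the new ring would give a large driving force. It concluded that the barrier should be easy to cross. Where should the top of the path lie? The forecaster argued that so exergonic a step should have an early transition state, with both breaking bonds stretched only moderately. And how should the two bonds differ? The forecaster reasoned that the ester group would slightly hinder positive buildup at the C8 end, and that the imine lone pair could partly compensate. It expected N3-C8 to stretch a little beyond C2-N9.

Before any of this can be tested, the footing of the numbers has to be fixed. Unless something else is named, an energy here is a free energy (harmonic, 1 M) at ωB97M-V/def2-TZVP on geometries from B3LYP-D3(BJ)/def2-SVP in the gas phase, and a barrier is counted from the reactant at its lowest located minimum.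

What is the balance of the step? The calculation sets it at a reaction energy in free energy (harmonic, 1 M) between the separate, relaxed molecules of the two sides at ωB97M-V/def2-TZVP//B3LYP-D3(BJ)/def2-SVP in the gas phase that comes to -46.6 kcal/mol. Is there a genuine pass between the two ends? The optimised saddle point has a single imaginary frequency of 513i cm-1, and the path runs in one stage. The height of that pass comes as a barrier in free energy (harmonic, 1 M) above the reactant at its lowest located minimum at ωB97M-V/def2-TZVP//B3LYP-D3(BJ)/def2-SVP in the gas phase that comes to 8.9 kcal/mol. The blind forecast of 20.0 kcal/mol for the barrier in free energy (harmonic, 1 M) above the reactant at its lowest located minimum at ωB97M-V/def2-TZVP//B3LYP-D3(BJ)/def2-SVP in the gas phase came out 11.1 kcal/mol too high.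

Now the geometry: how far must each bridge bond stretch to reach that point? The path opens with C2-N9 measuring 1.51 Å at the reactant end of the path and arrives at C2-N9 measuring 1.85 Å at the transition state. The forecast of 2.05 Å for C2-N9 came out 0.20 Å too long. The other bond goes from N3-C8 measuring 1.51 Å at the reactant end of the path to N3-C8 measuring 1.80 Å at the transition state. The forecast of 2.12 Å for N3-C8 came out 0.32 Å too long. Set side by side, C2-N9 at the transition state, 1.85 Å, is longer than N3-C8, 1.80 Å.

Lengths alone leave open how much bonding remains, and that needs a further measure. The bond orders are of Wiberg's kind, in the IAO basis and the charges are IAO charges, at B3LYP-D3(BJ)/def2-SVP. On that measure, the bond order of C2-N9 at the transition state, 0.56, and that of N3-C8, 0.59, are about the same.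

What of the bonds that stay? N9-N3 is drawn double in the reactant and triple in dinitrogen. The saddle point gives that bond a bond order of 2.33 for N9-N3 at the transition state. In the ring, C2-C5 and C8-N7 gain double-bond character, and N7-C5 drops to a single bond. The three stand at a bond order of 1.25 for C2-C5, a bond order of 1.28 for C8-N7 and a bond order of 1.57 for N7-C5.

Does one breaking bond run ahead of the other? C2-N9 and N3-C8 are about equally far along at the transition state, with a synchronicity of 0.96 at the transition state. Along the path C2-N9 and N3-C8 change together. C2-N9 makes up 54% of the stretching of the two breaking bonds in the imaginary mode, and N3-C8 makes up 46% of the stretching of the two breaking bonds in the imaginary mode.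

One question remains: where on the path does the saddle point stand? C2-N9 has made 40% of its change in bond order at the transition state, and N3-C8 has made 37% of its change in bond order. The two breaking bonds have made 38% of their change in bond order on average. The blind forecast that the transition state would be early holds: the transition state is early.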